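Let us begin with what the forecaster could see and what stayed hidden. It saw the two drawn molecules, the adduct, the list of bonds that change and the shape of the saddle point; it saw no energy, no length and no bond order. On our board partner A is `Cl[c:6]1[cH:7][cH:2][cH:5]o1`, which bears C2, C5, C6 and C7, and partner B is `[CH2:9]=[CH:3]C(=O)N(C)C`, which bears C3 and C9. Partner A is a five-membered ring with one oxygen, and it carries a chlorine on C6. Partner B carries a dimethylamide group on C3, while C9 is a plain methylene end. Two bonds form, C6-C3 and C5-C9. Inside partner A, C7-C2 rises to a double bond while C6-C7 and C2-C5 drop to single bonds; inside partner B, C3-C9 drops to a single bond. At the saddle point the reacting atoms make a ring of six atoms; the approach is endo, and the amide carbonyl group is s-cis to the reacting C3-C9 double bond.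

Now the reasoning from the structures alone. The forecaster reasoned that partner A is a reluctant diene, since its ring stabilization would have to be given up in part on the climb. The forecaster judged the dimethylamide group to be a mild acceptor only, so it expected a weakly activated alkene. On those two grounds it expected the barrier to lie on the upper side for a cycloaddition of this kind. For the lengths, the forecaster thought that chlorine would polarize the diene toward C5, so that C5-C9 should be the closer contact. The forecaster argued that the chlorine and the amide group would get in each other's way at C6-C3, and that the electronic match there would be poorer, so this contact should stay long. The forecaster assumed a reaction close to thermoneutral with moderately formed bonds, and it expected a central transition state.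

We turn to the optimised saddle point, and we take the chlorinated corner of the ring to start. There we read C6-C3 measuring 2.36 Å at the transition state. The forecast of 2.45 Å for C6-C3 is 0.09 Å longer than the calculated value and counts as a hit. At the other end of the diene the structure has C5-C9 measuring 1.95 Å. For this contact, the forecast of 2.15 Å for C5-C9 is 0.20 Å longer than the calculated value.

Next we ask how much bonding these distances carry. A word on conventions: charges are IAO charges and bond orders are Wiberg bond orders in the IAO basis, at B3LYP-D3(BJ)/def2-SVP. In these terms C6-C3 has covered 32% of the way to its product bond order at the transition state, and C5-C9 has covered 55% of the way to its product bond order. We also note that on average the two forming bonds stand at 43% of their change in bond order. On the position along the path, the blind forecast that the transition state would be central holds: this is a central transition state.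

What remains is the height of the climb. Our convention on the board: energies are given in enthalpy at ωB97M-V/def2-TZVP//B3LYP-D3(BJ)/def2-SVP in the gas phase, unless something else is named, and a barrier is counted from the separated molecules. The calculation gives a 17.0 kcal/mol barrier in enthalpy above the separated molecules at ωB97M-V/def2-TZVP//B3LYP-D3(BJ)/def2-SVP in the gas phase. Against that number, the blind forecast of 21.0 kcal/mol for the barrier in enthalpy above the separated molecules at ωB97M-V/def2-TZVP//B3LYP-D3(BJ)/def2-SVP in the gas phase lies 4.0 kcal/mol over the calculated value.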